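`CC(C)C[C:7]1=[C:2](C)[CH2:9][CH:1]=[CH:5][CH2:3]1`

What does exchanging one ring substituent do to the barrier and the transition state when a cyclohexadiene loses a hydrogen molecule?

The single change is the group on C7: isobutyl in `C[C:2]1=[C:7](CC(C)C)[CH2:3][CH:5]=[CH:1][CH2:9]1`, trifluoromethoxy in `C[C:2]1=[C:7](OC(F)(F)F)[CH2:3][CH:5]=[CH:1][CH2:9]1`. The rest of the molecule is alike in both, including the methyl group on C2. The isobutyl reaction, with its reacting atoms labelled, is `CC(C)C[C:7]1=[C:2](C)[CH2:9][CH:1]=[CH:5][CH2:3]1>>CC(C)C[c:7]1[c:2](C)[cH:9][cH:1][cH:5][cH:3]1.[H][H]`. The ring carries two double bonds, C7-C2 and C1-C5, with C3 and C9 as the two saturated carbons between them. Two bonds break, H3-C3 and C9-H9, and one forms, H3-H9, leaving a benzene ring and a hydrogen molecule.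

C7 gains and loses no atom itself. It stands next to C3, the carbon that gives up H3, while C9 is bonded to C2, and C2 to C7. Three questions are open. How high is the barrier with each group? How do H3-C3 and C9-H9 compare at each transition state? Where does each reaction end?

Energies come in here: barriers are counted from the minimum at the reactant end of the path; unless something else is named they are given in electronic energy, in the gas phase, at ωB97M-V/def2-TZVP//B3LYP-D3(BJ)/def2-SVP. With the group on C7 exchanged, going from the isobutyl member to the trifluoromethoxy member raises the barrier in electronic energy above the minimum at the reactant end of the path at ωB97M-V/def2-TZVP//B3LYP-D3(BJ)/def2-SVP in the gas phase by 3.2 kcal/mol, from 48.9 kcal/mol to 52.1 kcal/mol.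

Now the saddle points. The bond orders are of Wiberg's kind, in the IAO basis and the charges are IAO charges, at B3LYP-D3(BJ)/def2-SVP. The bond next to the change is H3-C3, and the one to set beside it is C9-H9. How do these two stand with isobutyl on C7? H3-C3 and C9-H9 are about equally far along at the transition state of the isobutyl member. And with trifluoromethoxy on C7? H3-C3 and C9-H9 are about equally far along at the transition state of the trifluoromethoxy member.

Where on the path does each saddle point lie? The transition state is central in both members.

The new bond and the charges on the reacting atoms remain to be compared. The two members are about the same in the share of its change in bond order that H3-H9 has made, the share of its change in bond order that H3-C3 has made, the share of its change in bond order that C9-H9 has made, the charge on H3, the charge on C3, the charge on C9 and the charge on H9, all at the transition state.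

Where does each reaction end? The reaction energy in electronic energy between the minima at the two ends of the path at ωB97M-V/def2-TZVP//B3LYP-D3(BJ)/def2-SVP in the gas phase for the trifluoromethoxy member, 1.7 kcal/mol, is higher than that for the isobutyl member, -0.3 kcal/mol.

As computed, the isobutyl member has a 45.3 kcal/mol barrier in electronic energy above the minimum at the reactant end of the path at B3LYP-D3(BJ)/def2-SVP in the gas phase for the isobutyl member. The trifluoromethoxy member, in the same calculation, has a 48.6 kcal/mol barrier in electronic energy above the minimum at the reactant end of the path at B3LYP-D3(BJ)/def2-SVP in the gas phase for the trifluoromethoxy member.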